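Which bonds change in `COc1ccc(/[C:8](=[N:5]\C)[O:4][C:6](C)=O)cc1>>COc1ccc([C:8]([N:5](C)[C:6](C)=O)=[O:4])cc1`, and what should I allow for in its barrier between two kinds of calculation?

The bond to make is N5-C6, and the bond to break is O4-C6. The step drawn here, read from left to right, is a Mumm rearrangement. Take the reactant atom by atom. C8 is a carbon with three neighbours: the aromatic ring, O4 and N5. It has a double bond to N5 and a single bond to O4. The aromatic ring is a benzene ring with a methoxy group para to C8, and neither the ring nor the methoxy group takes part in a bond change as drawn. N5 carries one methyl group beside its double bond to C8, and it has no bond to C6 in the reactant. O4 is the bridge between C8 and C6. C6 is the carbon of an acetyl group: it bears a methyl group and a carbonyl oxygen, and its third neighbour is O4. The carbonyl oxygen on C6 stays a carbonyl oxygen on both sides of the arrow. O4 and N5 are both bonded to C8, and the acetyl group passes from O4 to N5 while C8 stays bonded to both. C8-O4 rises to a double bond, and C8-N5 drops to a single bond. The product, `COc1ccc([C:8](=[O:4])[N:5](C)[C:6](C)=O)cc1`, is an imide: new in it are the N5-C6 bond and the carbonyl group at C8. N5 now bears the methyl group, the acetyl group and C8, each by a single bond, and O4 has C8 as its sole neighbour.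

Both barriers are electronic energies in the gas phase, counted from the reactant at its lowest located minimum, on geometries from B3LYP-D3(BJ)/def2-SVP. Between B3LYP-D3(BJ)/def2-SVP and B3LYP-D3(BJ)/def2-TZVP this step's barrier moves by +0.7 kcal/mol: from 16.6 kcal/mol to 17.3 kcal/mol. For that change the class's median is 0.0 kcal/mol over 52 steps computed alike; eight of ten lie between -0.5 kcal/mol and +0.5 kcal/mol; this step lies over the upper end of that span. The class's median move, 0.0 kcal/mol, is small: what counts on a next step of this class computed alike is the allowance: the barrier at B3LYP-D3(BJ)/def2-SVP with the median added came within 0.5 kcal/mol of the barrier at B3LYP-D3(BJ)/def2-TZVP in eight of ten or more of these steps. For this step the sum did not come within the allowance: 16.6 kcal/mol, 0.7 kcal/mol from its barrier at B3LYP-D3(BJ)/def2-TZVP; without the median added the miss is 0.7 kcal/mol; this step is one of the 52 steps counted.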